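Look at `C[C:1]([C:3](=O)[CH2:7]C)=[C:4](N)N` with me and read off what sits on each reacting atom. C3 is a carbonyl carbon, bonded to its oxygen, to C1 and to the methylene carbon C7 of an ethyl group. C1 bears a methyl group and is drawn with a double bond to C4. C4 bears two amino groups. Now look at the product, `C[C:1](=[C:3]=O)[C:4](N)(N)[CH2:7]C`. What has moved? The ethyl group. C7-C3 breaks and C7-C4 forms. C3-C1 rises to a double bond, so that C3 ends with one double bond to C1 and one to oxygen. C4-C1 drops to a single bond, and C4 ends up saturated, with two amino groups, the ethyl group and C1 around it. At the transition state the reacting atoms C1, C3, C7 and C4 form a ring of four atoms.

What would you say from the structures alone? A forecaster who saw nothing else tried this. The forecaster reasoned that a saturated carbon migrating through so tight a ring could call on no pi system for help, so the barrier should be high. It reasoned that the two amino groups polarise the double bond and that C3 would be the natural site of cleavage, since building the cumulated double bonds should compensate for the departing ethyl group. The forecaster concluded that C7-C3 would change before C7-C4. The forecaster judged the product to be less stable than the reactant, so the transition state should come late. Even so, the forecaster pictured a single passage that would show no intermediate plateau.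

Now walk along the path. Two conventions come in here: the bond orders are of Wiberg's kind, in the IAO basis, and unless something else is named, an energy here is an electronic energy at B3LYP-D3(BJ)/def2-SVP in the gas phase, and a barrier is counted from the minimum at the reactant end of the path.

Where does C7 stand between its two partners on the reactant side of the summit? In the calculation, 24% into the stretch of the path in which the bonds change, the electronic energy at B3LYP-D3(BJ)/def2-SVP in the gas phase stands at 55.5 kcal/mol above the minimum at the reactant end of the path; C7-C4 is 2.42 Å long (bond order 0.07), C7-C3 is 1.91 Å long (0.69).

How high is the summit itself? The path passes over a barrier in electronic energy above the minimum at the reactant end of the path at B3LYP-D3(BJ)/def2-SVP in the gas phase that comes to 65.0 kcal/mol. A single-point energy on the same geometries yields a barrier in electronic energy above the minimum at the reactant end of the path at ωB97M-V/def2-TZVP//B3LYP-D3(BJ)/def2-SVP in the gas phase that comes to 67.7 kcal/mol. On the height of the summit, the blind forecast of 58.0 kcal/mol for the barrier in electronic energy above the minimum at the reactant end of the path at B3LYP-D3(BJ)/def2-SVP in the gas phase lies 7.0 kcal/mol under the calculated value.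

And where on the path is that summit? The blind forecast that the transition state would be late does not hold: judged by how far the bond changes have come, the transition state is central.

Next, watch the same two distances from C7 on the product side. There, 76% into the stretch of the path in which the bonds change, the electronic energy at B3LYP-D3(BJ)/def2-SVP in the gas phase stands at 55.5 kcal/mol above the minimum at the reactant end of the path; C7-C4 is 2.00 Å long (bond order 0.70), C7-C3 is 2.37 Å long (0.08).

Does the path pause anywhere on the way? As for its shape, the blind forecast that the path would run in one stage holds: the path has a single stage.

One question remains, the sequence of the two bonds to C7. The computed bond orders say that C7-C3 reaches half of its change at 39% of the stretch of the path in which the bonds change, while C7-C4 reaches half of its change at 59% of that stretch. Concerning that sequence, the blind forecast that C7-C3 would change before C7-C4 along the path has the numbers leaning in its favour: they put C7-C3 ahead, though not by enough on every measure for a firm call.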